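`O=[N+]([O-])c1cccc([C@H:4]2[CH:2]=[CH:3][CH2:9][S@:1](=O)[O:6]2)c1>>O=[N+]([O-])c1cccc(/[CH:4]=[CH:2]/[CH:3]=[CH2:9])c1.O=[S:1]=[O:6]`

`O=[S@:1]1[CH2:9][CH:3]=[CH:2][C@H:4](C(F)(F)F)[O:6]1>>O=[S:1]=[O:6].FC(F)(F)/[CH:4]=[CH:2]/[CH:3]=[CH2:9]`

Read from left to right, both reactions drawn here are of one class: each is a retro-hetero-Diels-Alder loss of sulfur dioxide from a sultine to a diene.

The 3-nitrophenyl member and the trifluoromethyl member share one six-membered ring, with the atoms in the sequence S1, C9, C3, C2, C4, O6 and a bond from O6 back to S1. S1 carries a further oxygen outside the ring. C9 is a methylene carbon, C2 and C3 are joined by the one carbon-carbon double bond of the ring, and C4 is a saturated carbon bearing one hydrogen and the varied group. In each member, two bonds break: C9-S1 and C4-O6. No bond forms between atoms that are unbonded in the ring. The four carbons remain linked in the chain C4, C2, C3, C9, where C2-C4 rises to a double bond, C3-C2 drops to a single bond and C9-C3 rises to a double bond. O6-S1 rises to a double bond. The one group that is changed stands directly on C4, an atom that loses its bond to O6. In the 3-nitrophenyl member, C4 is bonded to a carbon of the benzene ring, and the nitro group stands meta to that carbon. In the trifluoromethyl member, C4 is bonded to the carbon of the trifluoromethyl group. Each member gives sulfur dioxide and a diene that has the varied group on C4, a methylene end at C9, and its C2-C4 double bond drawn trans.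

The two barriers have the same kind of zero: the reactant at its lowest located minimum; no lower barrier is named where the two lie within 1.0 kcal/mol; the kind of energy and the medium stay the same throughout: electronic energy, in the gas phase; the geometries come from B3LYP-D3(BJ)/def2-SVP for both levels.

At B3LYP-D3(BJ)/def2-SVP one finds a barrier of 15.9 kcal/mol for the 3-nitrophenyl member and of 22.6 kcal/mol for the trifluoromethyl member; the 3-nitrophenyl member's is the lower by 6.7 kcal/mol.

At ωB97M-V/def2-TZVP, the 3-nitrophenyl member has a barrier of 21.7 kcal/mol and the trifluoromethyl member one of 29.0 kcal/mol: the two lie 7.3 kcal/mol apart, and the 3-nitrophenyl member has the lower barrier.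

The change from B3LYP-D3(BJ)/def2-SVP to ωB97M-V/def2-TZVP moves the 3-nitrophenyl member's barrier by +5.8 kcal/mol and the trifluoromethyl member's by +6.4 kcal/mol; the gap between the two, counted as the trifluoromethyl member's barrier less the 3-nitrophenyl member's, changes from +6.7 kcal/mol to +7.3 kcal/mol, by 0.6 kcal/mol.

Across 240 counted pairs of 221 reactions in this class, by size, the median move is 5.6 kcal/mol for a barrier and 0.4 kcal/mol for a gap, and eight gaps of ten move by 1.2 kcal/mol or less; among the 117 pairs with a called gap at B3LYP-D3(BJ)/def2-SVP the order is the same at ωB97M-V/def2-TZVP for 87, the other way round for 1 and too close to call for 29; this pair is among those counted.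

As for a further pair of this class, what the gap is at B3LYP-D3(BJ)/def2-SVP serves as the estimate at ωB97M-V/def2-TZVP, and eight of ten stay within 1.2 kcal/mol of that; a barrier by itself moves by 5.6 kcal/mol in the median, at least twice as far as a gap (0.4 kcal/mol); these numbers are on the change of level alone, not on how true either level is.

For this pair the gap's move is 0.6 kcal/mol: within the 1.2 kcal/mol that covers eight cases of ten; the 3-nitrophenyl member has the lower barrier at B3LYP-D3(BJ)/def2-SVP and at ωB97M-V/def2-TZVP alike: the order holds.

How often such an estimate holds was counted on some computed cases of the class; for further cases it may hold less often.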